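At the reactant end of the path stand two molecules, and neither yet holds a bond to the other. The nitrile sulfide `COC(=O)[C:8]#[N+:2][S-:4]` offers a chain of three reacting atoms, C8, N2 and S4. C8 is triple-bonded to N2, N2 carries a formal positive charge and is bonded to S4, and S4 carries a formal negative charge. The methyl ester group stands on C8. The alkene `C[C:7](C)=[CH:5]OC(F)(F)F` has its double bond between C7 and C5. C7 bears two methyl groups, and C5 bears one hydrogen and the trifluoromethoxy group, attached through its oxygen. The reaction as drawn is `COC(=O)[C:8]#[N+:2][S-:4].C[C:7](C)=[CH:5]OC(F)(F)F>>COC(=O)[C:8]1=[N:2][S:4][C@@H:5](OC(F)(F)F)[C:7]1(C)C`. As drawn, from left to right, this step is a 1,3-dipolar cycloaddition of a nitrile sulfide to an alkene.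

Two new bonds form, C8-C7 and S4-C5, and they tie the outer atoms of the chain to the two alkene carbons. The drawn product carries a five-membered ring, and the two formal charges are gone from it. C7-C5 drops to a single bond. C8-N2, triple on the left of the arrow, is double on the right. In the ring, N2 stands between C8 and S4, S4 is bonded to C5, and C5 is bonded to C7, which closes back on C8. C7 now has four carbon neighbours: C8, C5 and the two methyl groups. C5 is a stereocentre as drawn, with S4, C7, the oxygen and the hydrogen around it.

Energies are given in electronic energy at B3LYP-D3(BJ)/def2-SVP in the gas phase, unless something else is named, and a barrier is counted from the complex of the two partners. The bond orders are of Wiberg's kind, in the IAO basis. The atoms to read are C8 with C7, then S4 with C5. At 2% of the stretch of the path in which the bonds change the electronic energy at B3LYP-D3(BJ)/def2-SVP in the gas phase is 12.4 kcal/mol above the complex of the two partners, with C8-C7 at 2.60 Å (bond order 0.06), S4-C5 at 3.03 Å (0.06).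

Where on the path does the transition state lie? The transition state comes at 28% of the stretch of the path in which the bonds change. Judged by how far the bond changes have come, the transition state is early. Along the path the bonds change in one stage.

How high is that transition state? The calculation gives a barrier in electronic energy above the complex of the two partners at B3LYP-D3(BJ)/def2-SVP in the gas phase that comes to 17.3 kcal/mol. Right beside it stands a barrier in electronic energy above the complex of the two partners at ωB97M-V/def2-TZVP//B3LYP-D3(BJ)/def2-SVP in the gas phase that comes to 19.4 kcal/mol.

The same atoms, C8 with C7 and S4 with C5, stay in view. At 74% of the stretch of the path in which the bonds change the electronic energy at B3LYP-D3(BJ)/def2-SVP in the gas phase is 9.6 kcal/mol below the complex of the two partners, with C8-C7 at 1.63 Å (bond order 0.90), S4-C5 at 2.40 Å (0.72). The point at 74% of that stretch is not the path's end: its energy stands 25.4 kcal/mol above the minimum at the product end of the path. The step comes out with a reaction energy of -35.0 kcal/mol in electronic energy between the minima at the two ends of the path at B3LYP-D3(BJ)/def2-SVP in the gas phase. On the same geometries the more reliable ωB97M-V/def2-TZVP gives this step a reaction energy of -48.4 kcal/mol.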